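`CC(C)(N)[CH:3]=[O:5].O=[CH:6]O`

Student: How high is the barrier when formic acid hands its formyl hydrogen to an amino aldehyde, and what does the transition state look like?

Tutor: Let us begin where a forecaster began who saw only the drawn structures. The forecaster pictured H6 moving as a hydride from one carbon to the other while the aldehyde oxygen closes onto the carbon that H6 leaves. The forecaster reasoned that so small a cycle of reacting atoms would allow only poor orbital overlap, so that the climb should be costly. It reasoned further that the oxygen lone pairs on C6 would steady the positive character expected to develop there as H6 departs, and that this should bring the barrier somewhat under what a four-centre shift among plain hydrocarbons would need. The amino group was thought to stay outside the bonding changes. For the geometry, the forecaster expected H6 to lie almost evenly between the two carbons, with both of its carbon-hydrogen distances stretched by like amounts. From that near equality the forecaster concluded that the saddle point would lie in the middle of the path.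

Now the structures themselves. In the names used from here on, partner A is `O=[CH:6]O`, which bears C6 and H6, and partner B is `CC(C)(N)[CH:3]=[O:5]`, which bears C3 and O5. The whole change reads `CC(C)(N)[CH:3]=[O:5].O=[CH:6]O>>CC(C)(N)[CH2:3][O:5][C:6](=O)O`. Reading it off the drawing, C3-H6 forms, C6-O5 forms, and C6-H6 breaks. The aldehyde carbon ends as a methylene group attached through O5 to a carbon that carries three oxygens. At the transition state the reacting atoms C3, H6, C6 and O5 make a ring of four atoms, and the path runs in one stage.

Take the geometry of that ring next, starting with the bond that H6 makes to the aldehyde carbon. The optimised saddle point has C3-H6 at 1.42 Å at the transition state, set against C3-H6 at 1.10 Å at the product end of the path. On this distance, the blind forecast of 1.40 Å for C3-H6 at the transition state is 0.02 Å shorter than the calculated value and counts as a hit. The bond that H6 gives up starts with C6-H6 at 1.11 Å at the reactant end of the path, and the calculation finds C6-H6 at 1.31 Å at the transition state. The forecast of 1.38 Å for C6-H6 is 0.07 Å longer than the calculated value and counts as a hit. The fourth side of the ring is the new carbon-oxygen contact, for which the computed structure shows C6-O5 at 1.75 Å.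

How far has each bond come at that point? A word on the measures: the bond orders are of Wiberg's kind, in the IAO basis and the charges are IAO charges, at B3LYP-D3(BJ)/def2-SVP. By these measures C3-H6 has covered 38% of the way to its product bond order at the transition state, C6-O5 has covered 40% of the way to its product bond order, and C6-H6 has covered 49% of the way to its product bond order. Across the set, the three forming and breaking bonds have made 42% of their change in bond order on average, and the analysis assigns a synchronicity of 0.92 at the transition state. As to where the saddle point lies along the path, the blind forecast that the transition state would be central holds: the saddle point is central.

Your question about the height comes last, and it needs a convention: the level is M06-2X/def2-TZVP//B3LYP-D3(BJ)/def2-SVP in the gas phase and the energies are given in electronic energy, unless something else is named; a barrier is counted from the complex of the two partners. Splitting the climb into its parts, the calculation charges 29.0 kcal/mol of electronic energy to distort partner A into its transition-state shape at B3LYP-D3(BJ)/def2-SVP in the gas phase. The other molecule needs 14.9 kcal/mol of electronic energy to distort partner B into its transition-state shape at B3LYP-D3(BJ)/def2-SVP in the gas phase. Between the two bent molecules there is an electronic interaction energy of 20.4 kcal/mol between the two distorted partners at the transition state at B3LYP-D3(BJ)/def2-SVP in the gas phase. Across the whole step, the two ends of the path are linked by a reaction energy in electronic energy between the minima at the two ends of the path at M06-2X/def2-TZVP//B3LYP-D3(BJ)/def2-SVP in the gas phase that comes to -14.5 kcal/mol. For the climb itself the computed result is a barrier of 74.8 kcal/mol in electronic energy above the complex of the two partners at M06-2X/def2-TZVP//B3LYP-D3(BJ)/def2-SVP in the gas phase. Regarding that height, the blind forecast of 38.0 kcal/mol for the barrier in electronic energy above the complex of the two partners at M06-2X/def2-TZVP//B3LYP-D3(BJ)/def2-SVP in the gas phase lies 36.8 kcal/mol under the calculated value.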